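Question: for the ring closure of `C#[N+][CH2-]` with `COC(=O)C#CC(F)(F)F`, where on the path does the transition state lie, how high is the barrier, and how do the two new bonds stand relative to each other there?

At the reactant end there are two separate molecules. In `[CH:1]#[N+:4][CH2-:6]` the nitrogen N4 carries a formal positive charge and sits between two carbon ends: C1, which bears one hydrogen and is drawn with a triple bond to N4, and C6, a methylene end with a formal negative charge. In `COC(=O)[C:5]#[C:2]C(F)(F)F` the triple bond joins C5, which bears the methyl ester group, to C2, which bears the trifluoromethyl group. The product `COC(=O)[C:5]1=[C:2](C(F)(F)F)[CH2:6][N:4]=[CH:1]1` is a five-membered ring made of one nitrogen and four carbons. Reading the labels across gives the bonds that must change. C1-C5 forms. C6-C2 forms. C5-C2 is drawn triple in the alkyne and double in the ring, and C1-N4 likewise goes from triple to double. Within the ring, the ester group and the trifluoromethyl group end up on neighbouring carbons, with the methylene end next to the carbon that holds the trifluoromethyl group.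

Three things are open. Where does the transition state lie in the stretch in which the bonds change? How high is it? Is either new bond further along there than the other?

Two conventions come first. For the energies, what follows is electronic energy at B3LYP-D3(BJ)/def2-SVP in the gas phase wherever nothing else is named, with each barrier counted from the complex of the two partners. For the bonds, by bond order is meant the Wiberg bond order in the IAO basis.

The walk begins at the start of the stretch, and the things to look at are the two gaps between the partners, one at the ester-bearing carbon and one at the trifluoromethyl-bearing carbon. The computed path shows that at 2% of the stretch of the path in which the bonds change the electronic energy at B3LYP-D3(BJ)/def2-SVP in the gas phase is 2.2 kcal/mol above the complex of the two partners, with C1-C5 at 2.75 Å (bond order 0.07), C6-C2 at 2.73 Å (0.08).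

Next, look for the top of the energy profile and read the same two gaps there. Close to the summit, at 25% of that stretch the energy is 3.3 kcal/mol, with C1-C5 at 2.52 Å (bond order 0.17), C6-C2 at 2.43 Å (0.21).

Where is the saddle point itself? According to the calculation, the transition state comes at 23% of the stretch of the path in which the bonds change. Judged by how far the bond changes have come, the transition state is early.

How do the two new bonds compare at that point? C6-C2 and C1-C5 are about equally far along at the transition state. As for the shape of the whole route, the path runs in one stage.

What remains is the height. The optimised saddle point stands for a barrier in electronic energy above the complex of the two partners at B3LYP-D3(BJ)/def2-SVP in the gas phase that comes to 3.2 kcal/mol. A single-point energy on the same geometries yields a barrier in electronic energy above the complex of the two partners at ωB97M-V/def2-TZVP//B3LYP-D3(BJ)/def2-SVP in the gas phase that comes to 4.2 kcal/mol.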